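`C/[CH:8]=[O+:4]/[O-:7].CO/[CH:5]=[CH:3]/[N+](=O)[O-]`

Let us begin with what sits on the reacting atoms. A methyl group and a hydrogen sit on C8 in the left-hand partner, with O4 double-bonded to C8 and O7 attached to O4; a methoxy group and a hydrogen sit on C5 in the right-hand partner, and a nitro group and a hydrogen sit on C3: `C/[CH:8]=[O+:4]/[O-:7].CO/[CH:5]=[CH:3]/[N+](=O)[O-]>>CO[C@@H:5]1[C@H:8](C)[O:4][O:7][C@H:3]1[N+](=O)[O-]`.

The formal charges are on the board too: O4 carries the plus and O7 the minus, and the nitrogen of the nitro group carries a plus of its own, with a minus on one of its oxygens. C5 and C3 share the double bond of the alkene, with the methoxy group at one end and the nitro group at the other.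

On the right of the arrow we find a five-membered ring of three carbons and two oxygens, the two oxygens bonded to each other. Walking round it we meet C5, C8, O4, O7 and C3, and then C5 again. The methyl group stays on C8, the methoxy group on C5 and the nitro group on C3.

Two bonds form, C8-C5 and O7-C3. C8-O4 drops to a single bond, and C5-C3 drops to a single bond as well. The step drawn here, read from left to right, is a 1,3-dipolar cycloaddition of a carbonyl oxide to an alkene.

We now follow the step from the reactant end to the product end, and two conventions go on the board. What follows is electronic energy at B3LYP-D3(BJ)/def2-SVP in the gas phase wherever nothing else is named, with each barrier counted from the complex of the two partners. By bond order is meant the Wiberg bond order in the IAO basis.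

Let us keep our eyes on the two pairs of atoms that have to bond, C8 with C5 and O7 with C3. 1% into the stretch of the path in which the bonds change, the electronic energy at B3LYP-D3(BJ)/def2-SVP in the gas phase stands at 8.3 kcal/mol above the complex of the two partners; C8-C5 is 2.63 Å long (bond order 0.07), O7-C3 is 2.58 Å long (0.06).

Where does the transition state lie? The transition state lies at 42% of the stretch of the path in which the bonds change.

How high is the barrier there? The calculation gives a barrier in electronic energy above the complex of the two partners at B3LYP-D3(BJ)/def2-SVP in the gas phase that comes to 12.8 kcal/mol. Beside it stands a barrier in electronic energy above the complex of the two partners at ωB97M-V/def2-TZVP//B3LYP-D3(BJ)/def2-SVP in the gas phase that comes to 15.0 kcal/mol.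

How far have the bond changes come at the transition state? Judged by how far the bond changes have come at the transition state, 30% on average (under 40% early, over 60% late), the transition state is early; the per cent of the stretch says where it lies on the way, which is another measure. The path runs in one stage.

Now to C8-C5 and O7-C3 once more, the two bonds on the board. 49% into the stretch of the path in which the bonds change, the electronic energy at B3LYP-D3(BJ)/def2-SVP in the gas phase stands at 12.1 kcal/mol above the complex of the two partners; C8-C5 is 2.07 Å long (bond order 0.44), O7-C3 is 2.09 Å long (0.37).

At 49% of that stretch the path is not yet at its end: the energy there lies 49.7 kcal/mol above the minimum at the product end of the path. The step comes out with a reaction energy in electronic energy between the minima at the two ends of the path at B3LYP-D3(BJ)/def2-SVP in the gas phase that comes to -37.6 kcal/mol.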